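The bonds to make and break stand in `C1[C@@H:2]2[CH2:3]O[CH2:8][C@H:4]12>>C1[CH:2]=[CH:3]O[CH:8]=[CH:4]1.[H][H]`: H8-H3 forms, while C8-H8, C4-C2 and C3-H3 break. The steps of its class are taken from two public data sets and computed anew: those in which the same pattern of bonds between the same elements forms, breaks and changes in order.

What is the starting molecule? It is `[CH2:8]1O[CH2:3][C@H:2]2C[C@@H:4]12`, a bicycle whose two rings share the bond C4-C2. One is a three-membered ring of carbon atoms: C2, C4 and an unlabelled methylene carbon. The other is a five-membered ring: C2, C3, the ring oxygen, C8 and C4.

What does each reacting atom bear as drawn? C2 and C4 each carry one hydrogen, and each is bonded to the unlabelled methylene carbon. C3 and C8 are methylene carbons, each bonded to the ring oxygen. H3 is one of the two hydrogens on C3, and H8 is one of the two on C8. Hydrogen is the only substituent on any ring atom.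

Which atoms take part? The reacting atoms are C2, C3, C4, C8, H8 and H3. The ring oxygen and the unlabelled methylene carbon have no bond on the list of changes. At the saddle point the reacting atoms form a ring of six atoms, in the sequence H8, H3, C3, C2, C4, C8.

How many bonds change? One bond forms and three break, and two more change in order. One molecule enters and two leave.

What is new in the products? With C4-C2 lost, the two rings give way to the single six-membered ring of `[CH:4]1=[CH:8]O[CH:3]=[CH:2]C1`, in which the unlabelled methylene carbon links C2 and C4. C4-C8 rises to a double bond, and C3-C2 rises to a double bond. C2, C3, C4 and C8 each now bear one hydrogen. H8 and H3 are bonded to each other in `[H][H]`.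

Counted from the minimum at the reactant end of the path: electronic energies, gas phase, geometries from B3LYP-D3(BJ)/def2-SVP throughout. The barrier of this step: 79.4 kcal/mol at B3LYP/def2-SVP; 78.0 kcal/mol at B3LYP-D3(BJ)/def2-SVP; the move, -1.4 kcal/mol. The 35 steps of its class computed alike show -1.8 kcal/mol in the median for that change, eight of ten between -2.5 kcal/mol and -1.2 kcal/mol: this step lies inside that span. The barrier at B3LYP/def2-SVP with the class's median added came within 0.7 kcal/mol of the barrier at B3LYP-D3(BJ)/def2-SVP in eight of ten or more of these steps: allow for as much on a next step of the class. For this step the sum is 77.6 kcal/mol and the barrier at B3LYP-D3(BJ)/def2-SVP 78.0 kcal/mol: 0.4 kcal/mol apart, within the allowance; taken as it is, the barrier at B3LYP/def2-SVP misses that at B3LYP-D3(BJ)/def2-SVP by 1.4 kcal/mol; this step is itself among the 35 steps counted.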